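What happens in the step `C[C@H:7]([OH:2])[C@@H:1](N)[OH:5]>>C[C@@H:7]([OH:5])[C@H:1](N)[OH:2]`, how is its barrier corrected, and what margin belongs on a further step of its class? The ring in which the bonds change is that of the reacting atoms at the saddle point: four atoms, in the order C1, O2, C7, O5. In this step, as in every member of its class, two carbon-oxygen bonds form and two carbon-oxygen bonds break; the members are steps that start from one molecule, all from two public data sets and recomputed here. Membership goes by the changing bonds and by which of them share an atom, not by what else the molecule bears; the largest member has 9 non-hydrogen atoms. The reactant is a neutral open chain of three carbons, with C7 bonded directly to C1. C7 is the middle carbon and carries a hydrogen, a methyl group and the hydroxyl oxygen O2. C1 is the end carbon of the chain and carries a hydrogen, an amino group and the hydroxyl oxygen O5. A nitrogen and an oxygen thus stand on one carbon. C1 and C7 each have four different substituents, and each is a stereocentre drawn with a defined configuration. O2 and O5 each bear one hydrogen and are each bonded to a single carbon. The two oxygens exchange their carbons: C1-O5 breaks and C7-O2 breaks, and C1-O2 forms and C7-O5 forms. In the product, O2 is the hydroxyl oxygen on C1, beside the amino group, and O5 is the hydroxyl oxygen on C7, beside the methyl group. Both stereocentres are drawn with the opposite configuration, and the product is the mirror image of the reactant. The two barriers are taken from the minimum at the reactant end of the path; one level serves throughout, B3LYP-D3(BJ)/def2-SVP, for geometries and harmonic frequencies too; free energies are for an ideal gas at 1 atm, 298.15 K; in this class one molecule passes through the saddle point. Zero-point energy, thermal enthalpy and entropy all change on the way up; the first two changes, and minus the temperature times the third, make the electronic barrier a free energy of activation. This step's barrier is 80.8 kcal/mol in electronic energy and 76.8 kcal/mol in free energy: a correction of -4.0 kcal/mol. By itself the entropy term is -0.7 kcal/mol: on one molecule's way to the saddle point, translation and nearly all rotation stay as they were. The class is counted over 127 steps: their median correction is -3.5 kcal/mol, and four in five of them fall between -4.9 kcal/mol and -2.6 kcal/mol; the step told here lies inside that range. With only the electronic barrier of a further step in hand: take off 3.5 kcal/mol, keep 1.4 kcal/mol as margin; at least four of five counted steps lay inside. Here: 77.3 kcal/mol with the median correction, 76.8 kcal/mol by the calculation: 0.5 kcal/mol apart, inside the margin.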